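I begin at the reactant end of the path, with both partners still apart on the page. I write the reaction down: `C[C:1](C)=[N+:5]=[N-:3].FC(F)[C:6]#[CH:9]>>C[C:1]1(C)[N:5]=[N:3][CH:9]=[C:6]1C(F)F`. As drawn, from left to right, this step is a 1,3-dipolar cycloaddition of a diazo compound to an alkyne.

I take the left side one partner at a time. C1 carries two methyl groups and is drawn double to N5. N5 is drawn double to N3, and N3 is the terminal nitrogen. N5 has the formal plus charge and N3 the formal minus charge. In the other partner, C6 and C9 are joined by a triple bond. C6 carries the difluoromethyl group, and C9 carries a hydrogen.

Now the right side. C1 is bonded to C6, and N3 is bonded to C9, so a ring closes. That ring runs C1, C6, C9, N3, N5 and back to C1. The drawn product has five atoms in its ring. C1 keeps both methyl groups. The formal charges are gone.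

I commit to the bookkeeping. Two bonds form: C1-C6 and N3-C9. C1-N5 drops to a single bond. C6-C9 is drawn double on the right. N5 and N3 are joined by a double bond on both sides as drawn.

That settles the drawing. Now I need the path, and I fix my terms for it. The setting, unless another is named: electronic energy, B3LYP-D3(BJ)/def2-SVP, the gas phase, with a barrier measured from the complex of the two partners. Also, bond orders are Wiberg bond orders in the IAO basis.

I watch two pairs of atoms: C1 with C6, and N3 with C9. At 1% of the stretch of the path in which the bonds change, the electronic energy at B3LYP-D3(BJ)/def2-SVP in the gas phase is 4.8 kcal/mol above the complex of the two partners, with C1-C6 at 2.74 Å (bond order 0.06), N3-C9 at 2.63 Å (0.06).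

Where does the transition state lie? The transition state comes at 32% of the stretch of the path in which the bonds change.

How do C1-C6 and N3-C9 stand at that point? At 32% of the stretch of the path in which the bonds change, the electronic energy at B3LYP-D3(BJ)/def2-SVP in the gas phase is 10.8 kcal/mol above the complex of the two partners, with C1-C6 at 2.34 Å (bond order 0.26), N3-C9 at 2.30 Å (0.26).

How high is the barrier? The calculation arrives at a barrier that comes to 10.8 kcal/mol above the complex of the two partners, in electronic energy at B3LYP-D3(BJ)/def2-SVP in the gas phase. Beside it I set a barrier that comes to 12.2 kcal/mol above the complex of the two partners, in electronic energy at ωB97M-V/def2-TZVP//B3LYP-D3(BJ)/def2-SVP in the gas phase.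

Is this transition state early or late? Early or late is judged here by the bond orders: on average the two forming bonds have come 24% of their way at the transition state (early under 40%, late over 60%), which makes it early; the place on the way, in per cent of the stretch, is a second measure.

The path runs in one stage.

I go on along the path and read C1-C6 and N3-C9 once more. At 100% of the stretch of the path in which the bonds change, the electronic energy at B3LYP-D3(BJ)/def2-SVP in the gas phase is 48.1 kcal/mol below the complex of the two partners, with C1-C6 at 1.57 Å (bond order 0.96), N3-C9 at 1.53 Å (1.02). At 100% of that stretch the path is not yet at its end: the energy there lies 5.9 kcal/mol above the minimum at the product end of the path. For the whole step I take a reaction energy that comes to -54.0 kcal/mol between the minima at the two ends of the path, in electronic energy at B3LYP-D3(BJ)/def2-SVP in the gas phase.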